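What is actually drawn? The reaction is `C1C(NC([C@H]([N:5]2CCN(C)CC2)CC(=O)c2ccc(C(C)C)cc2)=O)CCCC1.C[CH2:6][Br:4]>>C(c1ccc(C(C)C)cc1)(=O)C[C@@H]([N+:5]1([CH2:6]C)CCN(CC1)C)C(=O)NC1CCCCC1.[Br-:4]`. In the reactant N5 is a ring nitrogen carrying three carbons: two ring methylenes and a stereocentre. That stereocentre bears a cyclohexyl amide group and a methylene joined to the ketone of the isopropylphenyl unit. C6 is a methylene carrying a methyl group and Br4. In the product N5 bears four carbons and a formal positive charge, and Br4 stands alone as bromide. N5-C6 forms and C6-Br4 breaks. What happens here is a halide displacement at carbon by a tertiary amine.

A sceptic asks what has to be known before anyone quotes "the barrier". Which kind of energy is meant? From which zero is it counted? As a convention for what comes next, the scale is gas-phase electronic energy, from the separated molecules, if nothing else is said. The source of the energies and structures is OrbMol v2, a neural network potential. On that footing the saddle point carries a barrier of 22.4 kcal/mol, in electronic energy, above the separated molecules. The path began from one starting conformer.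

Is bare electronic energy the whole answer, or do the vibrations have to enter? The treatment of low modes after Grimme gives each vibration an entropy between that of a harmonic oscillator and that of a free rotor, closer to the rotor the softer the vibration, while zero-point energy and enthalpy stay harmonic. The barrier measured from the isolated molecules rises by 15.9 kcal/mol once free energy (298 K, 1 atm, low modes after Grimme) takes the place of electronic energy. The saddle point now stands at a barrier of 38.3 kcal/mol, in free energy, above the separate molecules.

One question remains: what is the zero? Two partners offer two candidates, the separate molecules and the pair held together in one minimum. How far apart do these lie? Counting from the partners' complex instead of the separated molecules adds 5.9 kcal/mol to the electronic barrier. The saddle point then has a barrier of 28.3 kcal/mol, in electronic energy, above the complex of both partners. The same saddle point also carries a barrier of 30.5 kcal/mol, in free energy, above the two partners' complex. The potential stands in for ωB97M-V with def2-TZVPD.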